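`C1CO[B:5]([CH2:9][C:4]#[CH:6])O1.Fc1cccc([CH:1]=[O:2])c1`

Boron B5 sits in a five-membered ring with two ring oxygens, and its third bond goes to the methylene carbon C9. C9 is joined to C4, and C4 is triple-bonded to the terminal carbon C6. In the other molecule, the carbonyl carbon C1 carries one hydrogen, the double-bonded oxygen O2 and a benzene ring with a fluorine in the meta position. The reaction as drawn is `C1CO[B:5]([CH2:9][C:4]#[CH:6])O1.Fc1cccc([CH:1]=[O:2])c1>>Fc1cccc([C@@H:1]([CH:6]=[C:4]=[CH2:9])[O:2][B:5]2OCCO2)c1`.

Which bonds change? C6-C1 forms and B5-O2 forms, while C9-B5 breaks. O2-C1 drops to a single bond, C4-C9 rises to a double bond, and C6-C4 drops to a double bond. As drawn, from left to right, this step is a propargylboration of an aldehyde, in which the far end of the triple bond takes the carbonyl carbon over a ring of six.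

Where was the saddle point found, and how high does it stand? The saddle point and the minima on both sides were optimised at B3LYP-D3(BJ)/def2-SVP. The setting, unless another is named: electronic energy, B3LYP-D3(BJ)/def2-SVP, the gas phase, with a barrier measured from the separated molecules. On those structures the calculation finds a barrier of 5.5 kcal/mol at B3LYP-D3(BJ)/def2-SVP in the gas phase, in electronic energy, above the separated molecules.

What do other levels give for this saddle point? Each of them is a single point on the optimised structures. Taking the levels one name at a time, the saddle point carries a barrier of 14.4 kcal/mol at B3LYP/6-31G(d)//B3LYP-D3(BJ)/def2-SVP in the gas phase, in electronic energy, above the separated molecules. Next comes a barrier of 10.7 kcal/mol at M06-2X/6-311+G(d,p)//B3LYP-D3(BJ)/def2-SVP in the gas phase, in electronic energy, above the separated molecules. The remaining two levels share a family name: one has a barrier of 12.2 kcal/mol at ωB97M-V/def2-TZVP//B3LYP-D3(BJ)/def2-SVP in the gas phase, in electronic energy, above the separated molecules, the other a barrier of 9.8 kcal/mol at ωB97X-D/def2-SVP//B3LYP-D3(BJ)/def2-SVP in the gas phase, in electronic energy, above the separated molecules.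

How do the two sides of the step compare? The drawn reaction comes with a -41.7 kcal/mol reaction energy at B3LYP-D3(BJ)/def2-SVP in the gas phase, in electronic energy, between the separate, relaxed molecules of the two sides. Taken in the same order, the single points give a -36.5 kcal/mol reaction energy at B3LYP/6-31G(d)//B3LYP-D3(BJ)/def2-SVP in the gas phase, in electronic energy, between the separate, relaxed molecules of the two sides. Next stands a -40.1 kcal/mol reaction energy at M06-2X/6-311+G(d,p)//B3LYP-D3(BJ)/def2-SVP in the gas phase, in electronic energy, between the separate, relaxed molecules of the two sides. Then come a -39.3 kcal/mol reaction energy at ωB97M-V/def2-TZVP//B3LYP-D3(BJ)/def2-SVP in the gas phase, in electronic energy, between the separate, relaxed molecules of the two sides and a -41.8 kcal/mol reaction energy at ωB97X-D/def2-SVP//B3LYP-D3(BJ)/def2-SVP in the gas phase, in electronic energy, between the separate, relaxed molecules of the two sides.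

How far does each barrier lie from the one at the level of the geometry? Taking the same order once more, with B3LYP-D3(BJ)/def2-SVP as the reference, B3LYP/6-31G(d)//B3LYP-D3(BJ)/def2-SVP gives a barrier, counted from the separated molecules, that is 8.9 kcal/mol higher, in electronic energy in the gas phase. Next, with B3LYP-D3(BJ)/def2-SVP as the reference, M06-2X/6-311+G(d,p)//B3LYP-D3(BJ)/def2-SVP gives a barrier, counted from the separated molecules, that is 5.2 kcal/mol higher, in electronic energy in the gas phase. For the third single point, with B3LYP-D3(BJ)/def2-SVP as the reference, ωB97M-V/def2-TZVP//B3LYP-D3(BJ)/def2-SVP gives a barrier, counted from the separated molecules, that is 6.7 kcal/mol higher, in electronic energy in the gas phase. For the remaining one, with B3LYP-D3(BJ)/def2-SVP as the reference, ωB97X-D/def2-SVP//B3LYP-D3(BJ)/def2-SVP gives a barrier, counted from the separated molecules, that is 4.3 kcal/mol higher, in electronic energy in the gas phase.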